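Notes to self, the step as drawn: `C/[N+:9]([CH2-:6])=[CH:2]/[C:3](C)=O.COC[C:8]#[CH:5]>>COC[C:8]1=[CH:5][CH2:6][N:9](C)[C@H:2]1[C:3](C)=O`.

The forecaster pictured the negative charge spread over C6 and C2 on either side of the positive nitrogen. As drawn, from left to right, this step is a 1,3-dipolar cycloaddition of an azomethine ylide to an alkyne. For the bookkeeping, partner A is `[CH2-:6]/[N+:9](C)=[CH:2]\[C:3](C)=O`, which bears C2, C3, C6 and N9, and partner B is `[CH:5]#[C:8]COC`, which bears C5 and C8.

Reading the drawing: C2 carries the acetyl group, C6 is a bare methylene end, N9 carries a methyl group and the formal positive charge, C8 carries the methoxymethyl group, and C5 carries a hydrogen. C2-C8 and C6-C5 are the two bonds that form. The product is a five-membered ring with one nitrogen in it.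

Back to the forecast. The forecaster judged that the methylene end C6 would be the stronger nucleophile. It reasoned that the acetyl group would draw charge away from C2. It expected the terminal C5 to be the more electrophilic alkyne carbon. The forecaster expected C6-C5 to be the shorter of the two forming bonds at the transition state, and it expected C2-C8 to be the longer.

For the barrier, the forecaster reasoned that a high-energy dipole and an alkyne should make a good pair. It thought the acetyl group and the weakly activating ether would leave the orbitals poorly matched. The forecaster concluded with a definite figure for the barrier above the complex. It expected a strongly exothermic step, and it concluded that the transition state should lie early with both forming bonds still long.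

Now the calculation. For the energies, unless something else is named, an energy here is an electronic energy at ωB97X-D/def2-TZVP on geometries from B3LYP-D3(BJ)/def2-SVP in the gas phase and a barrier is counted from the complex of the two partners. Across the methods tried, the barrier in electronic energy above the complex of the two partners in the gas phase, always with the saddle point and the minima on both sides as optimised at B3LYP-D3(BJ)/def2-SVP, comes to 8.7 kcal/mol at B3LYP-D3(BJ)/def2-SVP, 10.4 kcal/mol at B3LYP/6-31G(d), 7.6 kcal/mol at B3LYP-D3(BJ)/6-31G(d), 10.7 kcal/mol at ωB97M-V/def2-TZVP and 12.0 kcal/mol at ωB97X-D/def2-TZVP. The blind forecast of 12.0 kcal/mol for the barrier in electronic energy above the complex of the two partners at ωB97X-D/def2-TZVP//B3LYP-D3(BJ)/def2-SVP in the gas phase is exactly the calculated value and counts as a hit.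

The whole step comes with a -65.5 kcal/mol reaction energy at ωB97X-D/def2-TZVP//B3LYP-D3(BJ)/def2-SVP in the gas phase, in electronic energy, between the minima at the two ends of the path.

What does reaching the saddle point cost each molecule? Here the electronic distortion energy of partner A at B3LYP-D3(BJ)/def2-SVP in the gas phase, 8.3 kcal/mol, and that of partner B, 7.9 kcal/mol, are about the same. Set beside those costs stands an electronic interaction energy of -15.2 kcal/mol between the two distorted partners at the transition state at B3LYP-D3(BJ)/def2-SVP in the gas phase.

Frontier orbitals next. Partner A offers the HOMO of partner A at -5.2 eV at B3LYP-D3(BJ)/def2-SVP and the LUMO of partner A at -1.3 eV at B3LYP-D3(BJ)/def2-SVP. Partner B offers the HOMO of partner B at -7.4 eV at B3LYP-D3(BJ)/def2-SVP and the LUMO of partner B at 0.6 eV at B3LYP-D3(BJ)/def2-SVP. Pairing them up, the gap from the HOMO of partner A to the LUMO of partner B at B3LYP-D3(BJ)/def2-SVP, 5.8 eV, is smaller than the gap from the HOMO of partner B to the LUMO of partner A at B3LYP-D3(BJ)/def2-SVP, 6.1 eV.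

On to the geometry, taking the bond at C2: the path ends with C2-C8 measuring 1.52 Å at the product end of the path, and the saddle point has C2-C8 measuring 2.59 Å at the transition state. The forecast of 2.45 Å for C2-C8 is 0.14 Å shorter than the calculated value and counts as a hit.

The bond at C5 goes the same way in the notes: the path ends with C6-C5 measuring 1.50 Å at the product end of the path, and the optimised saddle point has C6-C5 measuring 2.25 Å at the transition state. The forecast of 2.22 Å for C6-C5 is 0.03 Å shorter than the calculated value and counts as a hit.

Next, electrons. A convention to keep in mind: the charges are IAO charges and the bond orders are of Wiberg's kind, in the IAO basis, at B3LYP-D3(BJ)/def2-SVP. Between the two molecules, partner A has given up 0.09 e of charge at the transition state, and partner B has taken up 0.09 e of charge at the transition state.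

In the old framework the saddle point has a bond order of 2.57 for C8-C5 at the transition state, a bond order of 1.17 for C2-C3 and a bond order of 1.38 for C6-N9. For the new bonds the computed structure has a bond order of 0.18 for C2-C8 and a bond order of 0.30 for C6-C5.

How far have they come? C2-C8 stands at 18% of its change in bond order, and C6-C5 stands at 29% of its change in bond order. On average the two forming bonds stand at 23% of their change in bond order. The blind forecast that the transition state would be early holds: this is an early transition state.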